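What has to be made and broken in `C/[N+:1]([CH2-:7])=[CH:3]/[C:4](C)=O.C[C:9]#[C:2]CO>>C[N:1]1[CH2:7][C:9](C)=[C:2](CO)[C@H:3]1[C:4](C)=O`, and where does the computed barrier of this step lie?

As drawn, from left to right, this step is a 1,3-dipolar cycloaddition of an azomethine ylide to an alkyne.

Two bonds have to be made, C3-C2 and C7-C9, and none has to be broken. The ylide `[CH2-:7]/[N+:1](C)=[CH:3]\[C:4](C)=O` has a formal positive charge on N1, which also carries a methyl group, and a formal negative charge on its methylene end, C7. N1 is double-bonded to C3, a carbon that bears one hydrogen and an acetyl group attached through C4. The alkyne `C[C:9]#[C:2]CO` has its triple bond between C9, which carries a methyl group, and C2, which carries a hydroxymethyl group. In the product `C[C:4](=O)[C@@H:3]1[C:2](CO)=[C:9](C)[CH2:7][N:1]1C`, C2-C9 is a double bond, N1 and C3 are joined by a single bond, and the formal charges are absent. N1, C7, C9, C2 and C3 make up its five-membered ring, and C3, with its hydrogen and acetyl group, is a stereocentre as drawn.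

As its zero a barrier has the separated molecules; every barrier here is an electronic energy at B3LYP-D3(BJ)/def2-SVP; every structure stays as optimised in the gas phase; a solvent model changes the energy alone. In the gas phase this step's barrier is 3.5 kcal/mol; in a conductor-like polarizable continuum model of acetonitrile it is 6.2 kcal/mol; that makes a shift of +2.7 kcal/mol. Among the steps counted for the class, 142 in all, this change of medium moves the barrier by +2.6 kcal/mol in the median; +1.8 kcal/mol to +3.2 kcal/mol covers eight of ten steps; this step, itself counted, lies within that span. As for a further step of this class, add 2.6 kcal/mol to its barrier in the gas phase to estimate the one in the conductor-like model of acetonitrile; the margin that goes with the estimate is 0.8 kcal/mol, the farthest that the span runs from its median; that margin is on the change of medium alone. Worked through for this step, 3.5 kcal/mol plus 2.6 kcal/mol equals 6.1 kcal/mol; the calculation in the conductor-like model of acetonitrile gives 6.2 kcal/mol, a distance of 0.1 kcal/mol, inside the margin; had nothing been added, 2.7 kcal/mol would lie between the two.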